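A: Start with the groups around the reacting atoms in `C=C(C)[C:8](C[CH:6](N)[CH2:1][CH3:5])=[O:4]>>C=C(C)[C:8]1([OH:4])C[CH:6]1N.[CH2:5]=[CH2:1]`. C8 is a carbonyl carbon. It carries O4 and an isopropenyl group, and a single methylene links it to C6. C6 carries the amino group and an ethyl arm, which runs through C1 to the methyl carbon C5, and H5 is one of the hydrogens on C5.

B: So the reactant is `C=C(C)C(=O)CC(N)CC`. What do the two sides ask of the bonds?

A: C6-C8 forms and O4-H5 forms, while C6-C1 breaks and C5-H5 breaks. C1-C5 rises to a double bond and C8-O4 drops to a single bond. The main product `C=C(C)C1(O)CC1N` holds a three-membered ring and a hydroxyl group, and the second product `C=C` is ethylene.

B: Which atoms make up the cycle?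

A: H5, C5, C1, C6, C8 and O4 form a ring of six atoms at the transition state.

B: Staying with the structures alone, what would one expect of the barrier?

A: The forecaster reasoned that C6 would have to swing onto C8 while the ethyl arm stretched away. It judged that demand to be severe. It thought the amino group on C6 and the oxygen as hydrogen acceptor would help only a little. The forecaster inferred a blind figure for the barrier from all this.

B: And the sequence?

A: The forecaster expected the hydrogen to move from C5 to O4 first. It thought the cleavage of C6-C1 would come next and the closure of C6-C8 last.

B: Where would the transition state sit on that reasoning?

A: The forecaster assumed that the product would lie higher in energy than the reactant. It reasoned that such a product should bring a late transition state, close to the product geometry.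

B: And the shape of the path?

A: The forecaster pictured a path that would run in two recognizable stages, with hydrogen transfer and fragmentation first and ring closure afterward.

B: Then let us follow the path itself. What are the terms?

A: For the energies, the level is B3LYP-D3(BJ)/def2-SVP in the gas phase and the energies are given in electronic energy, unless something else is named; a barrier is counted from the minimum at the reactant end of the path. For the bonds, by bond order is meant the Wiberg bond order in the IAO basis, by charge the IAO charge.

B: Which point do we take up?

A: Take the four bonds that form or break, at a point on the way up: at 25% of the stretch of the path in which the bonds change the electronic energy at B3LYP-D3(BJ)/def2-SVP in the gas phase is 60.7 kcal/mol above the minimum at the reactant end of the path, with C6-C8 at 2.27 Å (bond order 0.08), O4-H5 at 1.73 Å (0.07), C6-C1 at 2.28 Å (0.67), C5-H5 at 1.10 Å (0.87). The blind forecast that the hydrogen would move first does not hold: C6-C1 is already breaking while H5 is still on C5.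

B: Where along the stretch does the transition state sit?

A: The transition state comes at 48% of the stretch of the path in which the bonds change. The blind forecast that the transition state would be late does not hold: judged by how far the bond changes have come, the transition state is central.

B: How do the bonds compare at that spot?

A: At the transition state, C5-H5 and O4-H5 are about equally far along. At the transition state, C6-C8 is less advanced than C6-C1.

B: How high is the saddle point?

A: The calculation arrives at a barrier in electronic energy above the minimum at the reactant end of the path at B3LYP-D3(BJ)/def2-SVP in the gas phase that comes to 81.5 kcal/mol. Beside it stands a barrier in electronic energy above the minimum at the reactant end of the path at ωB97M-V/def2-TZVP//B3LYP-D3(BJ)/def2-SVP in the gas phase that comes to 92.9 kcal/mol. On the height, the blind forecast of 62.0 kcal/mol for the barrier in electronic energy above the minimum at the reactant end of the path at B3LYP-D3(BJ)/def2-SVP in the gas phase came out 19.5 kcal/mol too low.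

B: What is there to look at on the far side of the top?

A: Keep H5 in view, with C5 and O4 on either side, and C6 with C1 and C8: at 51% of the stretch of the path in which the bonds change the electronic energy at B3LYP-D3(BJ)/def2-SVP in the gas phase is 80.4 kcal/mol above the minimum at the reactant end of the path, with C6-C8 at 2.18 Å (bond order 0.32), O4-H5 at 1.09 Å (0.59), C6-C1 at 2.54 Å (0.20), C5-H5 at 1.51 Å (0.27). At 51% of that stretch the path is not yet at its end: the energy there lies 28.6 kcal/mol above the minimum at the product end of the path. The step has a 51.8 kcal/mol reaction energy in electronic energy between the minima at the two ends of the path at B3LYP-D3(BJ)/def2-SVP in the gas phase.

B: Do the bonds change together or one after the other?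

A: C6-C1 reaches half of its change at 39% of the stretch of the path in which the bonds change. C6-C8 reaches half of its change at 67% of that stretch. Along the path C6-C8 lags behind C6-C1. The blind forecast that C5-H5 would change before C6-C8 along the path has the numbers leaning in its favor: they put C5-H5 ahead, though not by enough on every measure for a firm call.

B: And the path as a whole?

A: The forecast that the path would run in two stages does not hold: the path runs in one stage.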